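`COc1cccc(-[c:4]2[n:6][n:2](C3CC3)[c:1](=O)[o:3]2)c1`

How high does the barrier of the step below come out at each of four levels of theory, and what shift does each level bring against the level of the geometry?

In the reactant a five-membered ring holds C4, N6, N2, C1 and O3. C4 carries the methoxyphenyl group, N2 carries the cyclopropyl group, C1 carries a carbonyl oxygen outside the ring, and N6 carries no substituent and lies between C4 and N2. The step as drawn is `COc1cccc(-[c:4]2[n:6][n:2](C3CC3)[c:1](=O)[o:3]2)c1>>COc1cccc([C:4]#[N+:6][N-:2]C2CC2)c1.O=[C:1]=[O:3]`. Two bonds of the ring break, C4-O3 and N2-C1. C1-O3 rises to a double bond, and C1 leaves with its two oxygens as carbon dioxide. The other product is an open chain running from the methoxyphenyl group through C4 and N6 to N2, with a triple bond drawn between C4 and N6, a positive formal charge on N6 and a negative formal charge on N2.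

As drawn, from left to right, this step is a loss of carbon dioxide from a 1,3,4-oxadiazol-2(3H)-one to a nitrile imine.

The saddle point and the minima on both sides were optimised at B3LYP-D3(BJ)/def2-SVP, and each further level is a single point on those geometries. What barrier does the geometry's own level give? What reaction energy goes with it? What does each single point make of the same saddle point?

Unless something else is named, barriers are counted from the reactant at its lowest located minimum and given in electronic energy, in the gas phase, at B3LYP-D3(BJ)/def2-SVP. For the geometry's own level the calculation arrives at a barrier that comes to 53.9 kcal/mol in electronic energy above the reactant at its lowest located minimum at B3LYP-D3(BJ)/def2-SVP in the gas phase. With it goes a reaction energy that comes to 48.5 kcal/mol in electronic energy between the separate, relaxed molecules of the two sides at B3LYP-D3(BJ)/def2-SVP in the gas phase.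

The first single point brings a barrier that comes to 58.8 kcal/mol in electronic energy above the reactant at its lowest located minimum at M06-2X/def2-TZVP//B3LYP-D3(BJ)/def2-SVP in the gas phase. With it goes a reaction energy that comes to 50.2 kcal/mol in electronic energy between the separate, relaxed molecules of the two sides at M06-2X/def2-TZVP//B3LYP-D3(BJ)/def2-SVP in the gas phase. From B3LYP-D3(BJ)/def2-SVP to M06-2X/def2-TZVP//B3LYP-D3(BJ)/def2-SVP the barrier, counted from the reactant at its lowest located minimum, rises by 4.9 kcal/mol; both barriers are in electronic energy in the gas phase.

The second single point brings a barrier that comes to 60.1 kcal/mol in electronic energy above the reactant at its lowest located minimum at ωB97M-V/def2-TZVP//B3LYP-D3(BJ)/def2-SVP in the gas phase. With it goes a reaction energy that comes to 51.9 kcal/mol in electronic energy between the separate, relaxed molecules of the two sides at ωB97M-V/def2-TZVP//B3LYP-D3(BJ)/def2-SVP in the gas phase. From B3LYP-D3(BJ)/def2-SVP to ωB97M-V/def2-TZVP//B3LYP-D3(BJ)/def2-SVP the barrier, counted from the reactant at its lowest located minimum, rises by 6.2 kcal/mol; both barriers are in electronic energy in the gas phase.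

The third single point brings a barrier that comes to 58.9 kcal/mol in electronic energy above the reactant at its lowest located minimum at ωB97X-D/def2-TZVP//B3LYP-D3(BJ)/def2-SVP in the gas phase. With it goes a reaction energy that comes to 47.7 kcal/mol in electronic energy between the separate, relaxed molecules of the two sides at ωB97X-D/def2-TZVP//B3LYP-D3(BJ)/def2-SVP in the gas phase. From B3LYP-D3(BJ)/def2-SVP to ωB97X-D/def2-TZVP//B3LYP-D3(BJ)/def2-SVP the barrier, counted from the reactant at its lowest located minimum, rises by 5.0 kcal/mol; both barriers are in electronic energy in the gas phase.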